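Let us put the step on the board as drawn: `CC(=O)N(C)[C@@]1(C)C[C@:5]2(C)[N:6]=[N:1][C@H:7]1[N:3]=[N:2]2>>CC(=O)N(C)[C@@]1(C)C[C:5](C)=[N:6][N:1]=[CH:7]1.[N:3]#[N:2]`. C5 carries a methyl group and has the ring methylene group beside it. C7 carries one hydrogen, and beside it stands a quaternary ring carbon that bears a methyl group and an amide nitrogen; that nitrogen holds a methyl group and an acetyl group of its own. Three bridges of two atoms each join C5 to C7: N6 and N1, N2 and N3, and the two remaining ring carbons. So each ring as drawn has six atoms. Two bonds must break, C5-N2 and N3-C7, and N2 and N3 leave as a molecule of their own. In the remaining ring, C5-N6 and C7-N1 each rise to a double bond, and N1-N6 drops to a single bond; in the leaving molecule, N2-N3 rises to a triple bond. As drawn, from left to right, this step is a retro-Diels-Alder loss of dinitrogen from the bicyclic adduct of an azine and an alkene.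

We optimise the saddle point and the minima on both sides at B3LYP-D3(BJ)/def2-SVP, and every other level is a single point on those geometries. How high is the saddle point at the geometry's own level? What does each single point make of that height? One convention comes before any energy: barriers are counted from the reactant at its lowest located minimum; unless something else is named they are given in electronic energy, in the gas phase, at B3LYP-D3(BJ)/def2-SVP. For the geometry's own level, the calculation gives a barrier of 10.0 kcal/mol in electronic energy above the reactant at its lowest located minimum at B3LYP-D3(BJ)/def2-SVP in the gas phase. The first single point brings a barrier of 9.5 kcal/mol in electronic energy above the reactant at its lowest located minimum at B3LYP/6-31G(d)//B3LYP-D3(BJ)/def2-SVP in the gas phase. From the second we get a barrier of 12.4 kcal/mol in electronic energy above the reactant at its lowest located minimum at PBE0-D3(BJ)/def2-TZVP//B3LYP-D3(BJ)/def2-SVP in the gas phase.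

Now we look at the two ends of the step, with the dinitrogen gone and each molecule relaxed. Where do they stand at each level? We start again from the level of the geometry and write down a reaction energy in electronic energy between the separate, relaxed molecules of the two sides at B3LYP-D3(BJ)/def2-SVP in the gas phase that comes to -34.0 kcal/mol. Beside it on the board goes a reaction energy in electronic energy between the separate, relaxed molecules of the two sides at B3LYP/6-31G(d)//B3LYP-D3(BJ)/def2-SVP in the gas phase that comes to -37.0 kcal/mol. The last entry is a reaction energy in electronic energy between the separate, relaxed molecules of the two sides at PBE0-D3(BJ)/def2-TZVP//B3LYP-D3(BJ)/def2-SVP in the gas phase that comes to -29.2 kcal/mol.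

How far does each single point lie from the geometry's own level for the barrier? We take them in the same order. Set against B3LYP-D3(BJ)/def2-SVP, B3LYP/6-31G(d)//B3LYP-D3(BJ)/def2-SVP moves the barrier, counted from the reactant at its lowest located minimum, by 0.6 kcal/mol, which counts as about the same, both in electronic energy in the gas phase. For the remaining level, set against B3LYP-D3(BJ)/def2-SVP, PBE0-D3(BJ)/def2-TZVP//B3LYP-D3(BJ)/def2-SVP raises the barrier, counted from the reactant at its lowest located minimum, by 2.4 kcal/mol, both in electronic energy in the gas phase. Outside that comparison, ωB97M-V/def2-TZVP, which benchmarks usually find more accurate, gives this step a reaction energy of -36.9 kcal/mol on the same geometries.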